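Question: for `CC(C)=[C:8]=[NH:9].C[CH2:1][CH3:6]>>C[CH:1]=[CH2:6].CC(C)=[CH:8][NH2:9]`, how high is the barrier at each of three levels of theory, and what is the reaction energy at each?

At the saddle point the reacting atoms form a ring of six: C1, H1, C8, N9, H6 and C6, in that order around the ring. The structures as drawn show what has to change. In `C[CH2:1][CH3:6]`, C1 and C6 are neighbouring carbons, and each carries one of the two hydrogens that move. In `CC(C)=[C:8]=[NH:9]`, C8 stands between N9 and the carbon bearing two methyl groups, and it holds no hydrogen. The C1-H1 and C6-H6 bonds break. The new bonds H1-C8 and H6-N9 form in the same step. C1-C6 rises to a double bond, which leaves `C=CC`, and N9-C8 drops to a single bond, which leaves `CC(C)=[CH:8][NH2:9]`. The carbon attached to the two methyl groups keeps its double bond to C8.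

The saddle point and the minima on both sides were optimised at B3LYP-D3(BJ)/def2-SVP, and each other level is a single point on those geometries. How high is the saddle point at each level, and what is the energy of the reaction between the two sides?

Barriers are counted from the separated molecules; unless something else is named they are given in electronic energy, in the gas phase, at B3LYP-D3(BJ)/def2-SVP. The optimisation level itself gives a 41.6 kcal/mol barrier in electronic energy above the separated molecules at B3LYP-D3(BJ)/def2-SVP in the gas phase. For the overall reaction, the same structures yield a reaction energy in electronic energy between the separate, relaxed molecules of the two sides at B3LYP-D3(BJ)/def2-SVP in the gas phase that comes to -1.6 kcal/mol.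

Now the second level. Single points with M06-2X/def2-TZVP place the saddle point at a 50.6 kcal/mol barrier in electronic energy above the separated molecules at M06-2X/def2-TZVP//B3LYP-D3(BJ)/def2-SVP in the gas phase. For the overall reaction they yield a reaction energy in electronic energy between the separate, relaxed molecules of the two sides at M06-2X/def2-TZVP//B3LYP-D3(BJ)/def2-SVP in the gas phase that comes to -1.8 kcal/mol. Set against B3LYP-D3(BJ)/def2-SVP, M06-2X/def2-TZVP//B3LYP-D3(BJ)/def2-SVP raises the barrier, counted from the separated molecules, by 9.0 kcal/mol, both in electronic energy in the gas phase.

The third level remains. Single points with ωB97M-V/def2-TZVP place the saddle point at a 50.9 kcal/mol barrier in electronic energy above the separated molecules at ωB97M-V/def2-TZVP//B3LYP-D3(BJ)/def2-SVP in the gas phase. For the overall reaction they yield a reaction energy in electronic energy between the separate, relaxed molecules of the two sides at ωB97M-V/def2-TZVP//B3LYP-D3(BJ)/def2-SVP in the gas phase that comes to -1.9 kcal/mol. Set against B3LYP-D3(BJ)/def2-SVP, ωB97M-V/def2-TZVP//B3LYP-D3(BJ)/def2-SVP raises the barrier, counted from the separated molecules, by 9.4 kcal/mol, both in electronic energy in the gas phase.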